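The diene `[CH2:5]=[C:3](C)[C:7](=[CH2:2])F` carries a methyl group on C3 and a fluorine atom on C7, the two inner carbons, while its two ends, C5 and C2, are unsubstituted methylene carbons. In the aldehyde `[O:6]=[CH:4]c1cccc(C(F)(F)F)c1`, the carbonyl carbon C4 bears a hydrogen and a benzene ring, and that ring has a trifluoromethyl group in the meta position. The step as drawn is `C[C:3](=[CH2:5])[C:7](F)=[CH2:2].FC(F)(F)c1cccc([CH:4]=[O:6])c1>>C[C:3]1=[C:7](F)[CH2:2][O:6][C@@H:4](c2cccc(C(F)(F)F)c2)[CH2:5]1`. As drawn, from left to right, this step is a hetero-Diels-Alder reaction of a diene with a heterodienophile. Two bonds must form, C5-C4 and C2-O6, so the product carries a six-membered ring that holds O6. C3-C7 rises to a double bond, which then bears the methyl group and the fluorine atom. C5-C3 drops to a single bond, as do C7-C2 and C4-O6.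

The saddle point and the minima on both sides were optimised at B3LYP-D3(BJ)/def2-SVP. At that saddle point the reacting atoms form a ring of six atoms, and the arrangement is endo. Every other level is a single point on those geometries. How high is the barrier, and how far does the number differ from level to level on these same structures? The setting, unless another is named: electronic energy, B3LYP-D3(BJ)/def2-SVP, the gas phase, with a barrier measured from the separated molecules.

The first two levels to examine share one functional and differ in basis set. With B3LYP-D3(BJ)/def2-SVP as the reference, PBE0-D3(BJ)/def2-SVP//B3LYP-D3(BJ)/def2-SVP gives a barrier, counted from the separated molecules, that is 2.3 kcal/mol lower, in electronic energy in the gas phase. With B3LYP-D3(BJ)/def2-SVP as the reference, PBE0-D3(BJ)/def2-TZVP//B3LYP-D3(BJ)/def2-SVP moves the barrier, counted from the separated molecules, by no more than 0.9 kcal/mol, in electronic energy in the gas phase: the two values count as about the same. Two further functionals come next. With B3LYP-D3(BJ)/def2-SVP as the reference, M06-2X/def2-TZVP//B3LYP-D3(BJ)/def2-SVP gives a barrier, counted from the separated molecules, that is 6.0 kcal/mol higher, in electronic energy in the gas phase. With B3LYP-D3(BJ)/def2-SVP as the reference, ωB97X-D/6-311+G(d,p)//B3LYP-D3(BJ)/def2-SVP gives a barrier, counted from the separated molecules, that is 4.8 kcal/mol higher, in electronic energy in the gas phase.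

Now the barriers themselves, level by level. The starting point is a 19.8 kcal/mol barrier at B3LYP-D3(BJ)/def2-SVP in the gas phase, in electronic energy, above the separated molecules. The two single points of the first functional give a 17.5 kcal/mol barrier at PBE0-D3(BJ)/def2-SVP//B3LYP-D3(BJ)/def2-SVP in the gas phase, in electronic energy, above the separated molecules and a 20.7 kcal/mol barrier at PBE0-D3(BJ)/def2-TZVP//B3LYP-D3(BJ)/def2-SVP in the gas phase, in electronic energy, above the separated molecules. The remaining pair of levels gives a 25.8 kcal/mol barrier at M06-2X/def2-TZVP//B3LYP-D3(BJ)/def2-SVP in the gas phase, in electronic energy, above the separated molecules and a 24.6 kcal/mol barrier at ωB97X-D/6-311+G(d,p)//B3LYP-D3(BJ)/def2-SVP in the gas phase, in electronic energy, above the separated molecules.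

What energy separates the two sides of the step, in the same order of levels? The calculation starts from a reaction energy of -23.0 kcal/mol at B3LYP-D3(BJ)/def2-SVP in the gas phase, in electronic energy, between the separate, relaxed molecules of the two sides. Next come a reaction energy of -32.0 kcal/mol at PBE0-D3(BJ)/def2-SVP//B3LYP-D3(BJ)/def2-SVP in the gas phase, in electronic energy, between the separate, relaxed molecules of the two sides and a reaction energy of -27.1 kcal/mol at PBE0-D3(BJ)/def2-TZVP//B3LYP-D3(BJ)/def2-SVP in the gas phase, in electronic energy, between the separate, relaxed molecules of the two sides. The list closes with a reaction energy of -24.4 kcal/mol at M06-2X/def2-TZVP//B3LYP-D3(BJ)/def2-SVP in the gas phase, in electronic energy, between the separate, relaxed molecules of the two sides and a reaction energy of -24.0 kcal/mol at ωB97X-D/6-311+G(d,p)//B3LYP-D3(BJ)/def2-SVP in the gas phase, in electronic energy, between the separate, relaxed molecules of the two sides.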